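Let us put up on the board what the forecaster could see, and what not. It could see the reactant `C[O:4][N:8](N)[C:2](C)(C)[CH3:9]` and the product `C[O:4][C:2](C)(C)[N:8](N)[CH3:9]`, the list of bonds that change, and the question. It saw no energy, no optimised geometry, no bond order. We read the same drawings. N8 carries the methoxy oxygen O4, an amino group and the quaternary carbon C2. C2 in turn carries three methyl groups, and C9 is one of them. In the product O4 sits on C2 and C9 sits on N8. On the carbon side C2-C9 breaks and C2-O4 forms. On the nitrogen side N8-O4 breaks and C9-N8 forms. The reacting atoms C2, N8, O4 and C9 make up a ring of four atoms, and two groups on neighbouring atoms trade places across the link between C2 and N8, which stays.

From these drawings the forecaster reasoned that the exchange would be a single four-centre event. It pictured the methyl group bridging between carbon and nitrogen on one side, while the oxygen would bridge on the other. The forecaster argued that moving a methyl group should be costly, since the carbon would have to pass through a five-coordinate arrangement with long partial bonds on both sides. It thought that nothing unsaturated in the molecule could spread out the developing electron deficiency, and that the amino group and the alkyl groups would give only some help. The barrier was expected to lie where uncatalysed thermal shifts of saturated groups of this kind would lie. For the geometry, the forecaster reasoned that the breaking bond to the methyl carbon should be stretched, and that the forming bond to nitrogen should be slightly longer because it would still be forming. The forecaster assumed a product of lower energy than the reactant, yet it concluded that the synchronous character of the exchange would put the transition state midway.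

Now we turn to the optimised saddle point, and we begin with the methyl carbon. On its old side the bond starts from a C2-C9 distance of 1.54 Å at the reactant end of the path, and the saddle point has a C2-C9 distance of 2.12 Å at the transition state. The forecast of 2.15 Å for C2-C9 is 0.03 Å longer than the calculated value and counts as a hit. On its new side we find a C9-N8 distance of 2.16 Å, on the way to a C9-N8 distance of 1.45 Å at the product end of the path. For this second contact of the methyl group, the blind forecast of 2.20 Å for C9-N8 at the transition state is 0.04 Å longer than the calculated value and counts as a hit.

The oxygen is the other traveller. Its old bond goes from an N8-O4 distance of 1.44 Å at the reactant end of the path to an N8-O4 distance of 2.36 Å at the transition state. Toward carbon, the same structure shows a C2-O4 distance of 2.13 Å.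

Lengths alone do not tell us how much bonding is left, so we need a convention: charges are IAO charges and bond orders are Wiberg bond orders in the IAO basis, at B3LYP-D3(BJ)/def2-SVP. With that in hand we walk round the ring. N8-O4 stands at 92% of its change in bond order at the transition state, and C2-C9 stands at 64% of its change in bond order. For the two new bonds, C9-N8 stands at 29% of its change in bond order, while C2-O4 stands at 23% of its change in bond order. By these bond orders, the forecaster's guess of a synchronous exchange does not hold. Along the whole route, along the path N8-O4 changes before C2-C9, and the path runs in one stage. On the oxygen we can set a charge of -0.33 e on O4 at the reactant end of the path beside a charge of -0.65 e on O4 at the transition state. Averaging over the ring, the four forming and breaking bonds have made 52% of their change in bond order on average. As to where the saddle point lies between its two ends, the blind forecast that the transition state would be central holds: the transition state is central.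

What remains is the height of the climb, and for energies we fix our terms once: the level is ωB97M-V/def2-TZVP//B3LYP-D3(BJ)/def2-SVP in the gas phase and the energies are given in electronic energy, unless something else is named; a barrier is counted from the minimum at the reactant end of the path. The two ends of the path are separated by a -22.6 kcal/mol reaction energy in electronic energy between the minima at the two ends of the path at ωB97M-V/def2-TZVP//B3LYP-D3(BJ)/def2-SVP in the gas phase. For the climb itself, the barrier in electronic energy above the minimum at the reactant end of the path in the gas phase, always with the saddle point and the minima on both sides as optimised at B3LYP-D3(BJ)/def2-SVP, comes to 67.6 kcal/mol at B3LYP-D3(BJ)/def2-SVP, 75.8 kcal/mol at M06-2X/def2-TZVP and 74.6 kcal/mol at ωB97M-V/def2-TZVP. The blind forecast of 54.0 kcal/mol for the barrier in electronic energy above the minimum at the reactant end of the path at ωB97M-V/def2-TZVP//B3LYP-D3(BJ)/def2-SVP in the gas phase lies 20.6 kcal/mol under the calculated value.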